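What sits on the reacting atoms? The step as drawn is `COC(OC)[C:4](=[CH:8]/[CH:1]=[CH2:2])/[CH:3]=[CH:5]\[CH3:10]>>COC(OC)[C:4](/[CH:8]=[CH:1]\[CH3:2])=[CH:3]/[CH:5]=[CH2:10]`. C10 is a methyl carbon at one end of a seven-carbon chain, and C2 is a methylene end at the other. C4, the central carbon of that chain, bears the dimethoxymethyl group on both sides of the arrow. Every other chain carbon carries hydrogen alone. Without the labels, the two sides are the same drawn molecule.

What has to change? The H10-C10 bond breaks and H10-C2 forms. Along the chain, C10-C5, C3-C4 and C8-C1 rise to double bonds, while C5-C3, C4-C8 and C1-C2 drop to single bonds. The step drawn here, read from left to right, is a [1,7]-sigmatropic hydrogen shift.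

What must the climb pay for? The forecaster reasoned that the antarafacial twist and a partial loss of conjugation at the transition state would cost energy. The forecaster reasoned that the group on C4 would have only a mild influence there. The forecaster pictured the product as a near twin of the reactant. The reaction energy should then lie very near balance and marginally downhill.

Before any number, what is being counted must be fixed: what follows is electronic energy at ωB97M-V/def2-TZVP on geometries from B3LYP-D3(BJ)/def2-SVP in the gas phase wherever nothing else is named, with each barrier counted from the reactant at its lowest located minimum. How high is the saddle point? The calculation assigns it a barrier of 27.7 kcal/mol in electronic energy above the reactant at its lowest located minimum at ωB97M-V/def2-TZVP//B3LYP-D3(BJ)/def2-SVP in the gas phase. On that height, the blind forecast of 27.0 kcal/mol for the barrier in electronic energy above the reactant at its lowest located minimum at ωB97M-V/def2-TZVP//B3LYP-D3(BJ)/def2-SVP in the gas phase came out 0.7 kcal/mol too low, which counts as a hit.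

Is that the one number to quote? The minimum at the reactant end of the path is a starting point of its own. The same saddle point also carries a barrier of 22.9 kcal/mol in electronic energy above the minimum at the reactant end of the path at ωB97M-V/def2-TZVP//B3LYP-D3(BJ)/def2-SVP in the gas phase.

Does the height depend on the method? The geometries stay put, and only the energy evaluation changes. On the geometries optimised at B3LYP-D3(BJ)/def2-SVP, the saddle point's and those of the minima on both sides, the barrier in electronic energy above the reactant at its lowest located minimum in the gas phase comes to 19.7 kcal/mol at B3LYP-D3(BJ)/def2-SVP, 24.7 kcal/mol at M06-2X/6-311+G(d,p), 20.6 kcal/mol at PBE0-D3(BJ)/def2-TZVP, 25.6 kcal/mol at ωB97X-D/def2-TZVP and 27.7 kcal/mol at ωB97M-V/def2-TZVP. How far does each method stand from the one that made the geometries? Set against B3LYP-D3(BJ)/def2-SVP, M06-2X/6-311+G(d,p)//B3LYP-D3(BJ)/def2-SVP raises the barrier, counted from the reactant at its lowest located minimum, by 5.0 kcal/mol, both in electronic energy in the gas phase. Beside that, set against B3LYP-D3(BJ)/def2-SVP, ωB97X-D/def2-TZVP//B3LYP-D3(BJ)/def2-SVP raises the barrier, counted from the reactant at its lowest located minimum, by 5.9 kcal/mol, both in electronic energy in the gas phase. In the remaining case, set against B3LYP-D3(BJ)/def2-SVP, PBE0-D3(BJ)/def2-TZVP//B3LYP-D3(BJ)/def2-SVP moves the barrier, counted from the reactant at its lowest located minimum, by 0.9 kcal/mol, which counts as about the same, both in electronic energy in the gas phase.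

One more thing has to be asked: what does a surrounding continuum do to the count? Going from the gas phase to a conductor-like polarizable continuum model of acetonitrile at B3LYP-D3(BJ)/def2-SVP, in electronic energy, raises the barrier, counted from the reactant at its lowest located minimum, by 1.3 kcal/mol. With a second model of that solvent, going from the gas phase to the SMD (solvation model based on density) continuum model of acetonitrile at B3LYP-D3(BJ)/def2-SVP, in electronic energy, moves the barrier, counted from the reactant at its lowest located minimum, by 0.9 kcal/mol, which counts as about the same. The other solvent remains, in two models as well. Going from the gas phase to a conductor-like polarizable continuum model of toluene at B3LYP-D3(BJ)/def2-SVP, in electronic energy, moves the barrier, counted from the reactant at its lowest located minimum, by 0.7 kcal/mol, which counts as about the same. Its second model completes the set: going from the gas phase to the SMD (solvation model based on density) continuum model of toluene at B3LYP-D3(BJ)/def2-SVP, in electronic energy, moves the barrier, counted from the reactant at its lowest located minimum, by 0.2 kcal/mol, which counts as about the same.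

Where does the step lead? The path closes with a reaction energy of -1.6 kcal/mol in electronic energy between the minima at the two ends of the path at ωB97M-V/def2-TZVP//B3LYP-D3(BJ)/def2-SVP in the gas phase. The method behind the geometries gives a reaction energy of -1.4 kcal/mol in electronic energy between the minima at the two ends of the path at B3LYP-D3(BJ)/def2-SVP in the gas phase. The separate molecules show a reaction energy of 0.0 kcal/mol in electronic energy between the separate, relaxed molecules of the two sides at ωB97M-V/def2-TZVP//B3LYP-D3(BJ)/def2-SVP in the gas phase. The blind forecast of -0.5 kcal/mol for the reaction energy in electronic energy between the separate, relaxed molecules of the two sides at ωB97M-V/def2-TZVP//B3LYP-D3(BJ)/def2-SVP in the gas phase came out 0.5 kcal/mol too low, which counts as a hit.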